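What does it take for this step to go, how high is the climb, and what does the top of it look like: `Fc1cc(F)cc([C:4]2=[CH:5][C:6](=[O:2])[C:1](=[O:9])[O:10]2)c1>>Fc1cc(F)cc([C:4]([CH:5]=[C:6]=[O:2])=[O:10])c1.[C-:1]#[O+:9]`?

The forecaster pictured C1 leaving with its own oxygen O9 and the rest of the ring unfolding into an open chain. That picture starts from the drawing, so let us read the drawing slowly. The ring has five members: O10, C1, C6, C5 and C4. C6 sits between C5 and C1, and O10 sits between C1 and C4. C1 carries O9 as a carbonyl oxygen and C6 carries O2 in the same way, so two carbonyl groups stand side by side. C4 carries the difluorophenyl ring and is double-bonded to C5, and C5 carries the one hydrogen of the ring. Two bonds break, O10-C1 and C1-C6. Both belong to C1, so C1 leaves with O9 as carbon monoxide.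

Now cross the arrow. O10 stays on C4 and O2 stays on C6. O10-C4 rises to a double bond, C5-C4 drops to a single bond, C6-C5 rises to a double bond, and C1-O9 rises to a triple bond. C4 now holds O10, the difluorophenyl ring and C5, while C6 stands between C5 and O2 as the central carbon of the ketene.

As drawn, from left to right, this step is a loss of carbon monoxide from a furan-2,3-dione to an alpha-oxoketene.

Hold on to the forecaster's reasoning before any number arrives. The forecaster reasoned that the lone pair on O10 would feed the carbonyl forming at C4 as the double bond shifted toward C6. It argued that this flow of electrons would carry little orbital-symmetry penalty. It reasoned too that the stability of free carbon monoxide would drive the step. From these two points the forecaster inferred a value for the barrier. The forecaster expected C1-C6 to be the bond that had travelled further at the transition state, because breaking it would develop the ketene. The forecaster expected O10-C1 to keep partial ester character until late, and it guessed a shorter length for that bond. Both bonds should be elongated with neither one fully broken, and the forecaster concluded that the transition state would sit at the middle of the path.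

Start with the height of the climb, the first thing you asked about. Barriers are counted from the minimum at the reactant end of the path; unless something else is named they are given in electronic energy, in the gas phase, at ωB97M-V/def2-TZVP//B3LYP-D3(BJ)/def2-SVP. The path as a whole comes with a reaction energy of 11.5 kcal/mol in electronic energy between the minima at the two ends of the path at ωB97M-V/def2-TZVP//B3LYP-D3(BJ)/def2-SVP in the gas phase. Now the top of the path, taken with several functionals. On the geometries optimised at B3LYP-D3(BJ)/def2-SVP, the saddle point's and those of the minima on both sides, the barrier in electronic energy above the minimum at the reactant end of the path in the gas phase comes to 27.6 kcal/mol at B3LYP-D3(BJ)/def2-SVP, 27.4 kcal/mol at M06-2X/6-311+G(d,p), 30.2 kcal/mol at M06-2X/6-31G(d), 28.4 kcal/mol at ωB97X-D/6-311+G(d,p) and 27.3 kcal/mol at ωB97M-V/def2-TZVP. The blind forecast of 32.0 kcal/mol for the barrier in electronic energy above the minimum at the reactant end of the path at ωB97M-V/def2-TZVP//B3LYP-D3(BJ)/def2-SVP in the gas phase was 4.7 kcal/mol too high.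

Next comes the surrounding medium. Going from the gas phase to the SMD (solvation model based on density) continuum model of toluene at B3LYP-D3(BJ)/def2-SVP, in electronic energy, raises the barrier, counted from the reactant at its lowest located minimum, by 2.9 kcal/mol. Likewise, going from the gas phase to the SMD (solvation model based on density) continuum model of acetonitrile at B3LYP-D3(BJ)/def2-SVP, in electronic energy, raises the barrier, counted from the reactant at its lowest located minimum, by 4.6 kcal/mol.

Now keep the ring in front of you, and we will go through its bonds one label at a time. By bond order is meant the Wiberg bond order in the IAO basis, by charge the IAO charge, at B3LYP-D3(BJ)/def2-SVP. The path opens with O10-C1 measuring 1.39 Å at the reactant end of the path and passes through O10-C1 measuring 2.08 Å at the transition state. The forecast of 1.75 Å for O10-C1 was 0.33 Å too short. The other breaking bond starts from C1-C6 measuring 1.56 Å at the reactant end of the path and reaches C1-C6 measuring 2.06 Å at the transition state. The forecast of 2.05 Å for C1-C6 was 0.01 Å too short, which counts as a hit.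

What do the bond orders say about these two bonds? The bond order of C1-C6 at the transition state, 0.37, is larger than that of O10-C1, 0.24. Around the rest of the ring the transition state shows O10-C4 with a bond order of 1.56 at the transition state, C6-C5 with a bond order of 1.44 and C5-C4 with a bond order of 1.21. The two carbonyl groups stand at C1-O9 with a bond order of 2.40 and O2-C6 with a bond order of 1.95.

What about the charges on the two carbons that part company? For the leaving carbon the path opens with a charge of 0.47 e on C1 at the reactant end of the path and passes through a charge of 0.28 e on C1 at the transition state. Its ring neighbour starts with a charge of 0.30 e on C6 at the reactant end of the path and then holds a charge of 0.43 e on C6 at the transition state.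

That leaves your last question, the look of the top of the path. Along the path the bonds change in one stage. O10-C1 has covered 76% of the way to its product bond order at the transition state. C1-C6 has covered 58% of the way to its product bond order. The forecaster's guess that C1-C6 would have travelled further does not hold: O10-C1 is ahead. On average the two breaking bonds stand at 67% of their change in bond order, with a synchronicity of 0.86 at the transition state. The blind forecast that the transition state would be central does not hold: this is a late transition state.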